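In the reaction as drawn, `C1CC([C:2](=[CH2:1])[CH2:5][O:8][C:9]#[N:3])C1>>C1CC([C:2]([CH2:1][N:3]=[C:9]=[O:8])=[CH2:5])C1`, the middle allyl carbon C2 carries a cyclobutyl group, a ring of four carbons. C2 has two further neighbours, both methylene carbons. C1 is joined to C2 by a double bond and bears two hydrogens and nothing else. C5 is joined to C2 by a single bond and bears the oxygen O8. The starting material is a cyanate: O8 links C5 to C9, and C9 is triply bonded to the nitrogen N3. One molecule goes in and one comes out, with no other partner drawn. The nitrogen end of the cyano group bonds to the methylene end of the alkene, and N3-C1 forms. At the other end of the chain, O8-C5 breaks. Between these two sites, C2-C1 drops to a single bond and C5-C2 rises to a double bond. N3-C9 drops to a double bond, and C9-O8 rises to a double bond. At the transition state, C1, C2, C5, O8, C9 and N3 form a ring of six atoms. The product is an isocyanate with N3 on C1, and C5 is now a methylene end bearing no oxygen.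

This reaction's class has a card (the numbers of one class's reactions, counted together), which rests on 34 reactions of our own computing; each is, as drawn, a [3,3]-sigmatropic rearrangement of an allylic cyanate or thiocyanate to an isocyanate or isothiocyanate; these reactions all start from an allyl cyanate. What changes across the card's reactions: the group on the middle allyl carbon of the cyanate; apart from that they are drawn alike. At ωB97M-V/def2-TZVP//B3LYP-D3(BJ)/def2-SVP in the gas phase, all energies are electronic; a barrier counts from the minimum at the reactant end of the path. Eight of ten barriers of the card lie between 18.8 kcal/mol and 23.4 kcal/mol; the median is 20.0 kcal/mol. Tried on its own members, each left out in turn, the median of the others misses the calculated barrier by 1.3 kcal/mol on the mean; 79% of these estimates lie within two kcal/mol. Without this reaction in the count the card's median, its estimate, is 20.0 kcal/mol. 20.6 kcal/mol is the barrier from this reaction's own calculation. This barrier lies inside the span in which eight of ten of the card's barriers lie. Estimate and calculation lie 0.6 kcal/mol apart, the estimate too low; on the mean the card errs by 1.3 kcal/mol, so this miss is the smaller. At the saddle point, N3-C1 measures 2.33 Å to 2.44 Å in eight of ten of the card's reactions, 2.41 Å by the card's estimate and 2.43 Å in the calculation; O8-C5 measures 1.97 Å to 2.07 Å in eight of ten of the card's reactions, 2.02 Å by the card's estimate and 2.03 Å in the calculation.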